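The question is how the step `CS(=O)(=O)[C:6]([CH:2]=[CH2:7])=[CH2:1].C[C:9](C)=[CH:4][N+](=O)[O-]>>CS(=O)(=O)[C:6]1=[CH:2][CH2:7][C:9](C)(C)[C@@H:4]([N+](=O)[O-])[CH2:1]1` runs, what its transition state looks like and what it costs.

The forecaster could see the structures and the bonds that change, and it could see no number of the calculation. The step drawn here, read from left to right, is a Diels-Alder reaction. Partner A is `[CH2:7]=[CH:2][C:6](=[CH2:1])S(C)(=O)=O`, which bears C1, C2, C6 and C7, and partner B is `C[C:9](C)=[CH:4][N+](=O)[O-]`, which bears C4 and C9. In the drawing, C7 bonds to C9 and C1 bonds to C4, so a ring of six atoms closes. C2-C6 rises to a double bond, while C7-C2, C6-C1 and C9-C4 each drop to a single bond. The methylsulfonyl group stands on C6, the nitro group on C4 and two methyl groups on C9.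

The forecaster reasoned that the nitro group would pull electron density away from C4 and make that carbon the first to engage partner A, mistaking C4 for the electrophilic end, which in this nitroalkene is the far carbon, C9. It reasoned that the two methyl groups on C9 would push bond formation at that end to a later point. The forecaster expected a highly asynchronous transition state, with C1-C4 advanced and C7-C9 hardly begun. It expected the sulfonyl group to leave partner A electron-poor as well. The forecaster judged that two electron-poor partners would give a poor orbital match. It expected the building of a quaternary centre at C9 to raise the barrier further. The forecaster concluded that C1-C4 would stand near a typical partially formed bond and that C7-C9 would be much longer. The forecaster judged the overall position along the path to be central.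

The optimised saddle point has a single imaginary frequency of 454i cm-1, and the path runs in one stage. It is the exo transition state, and the reacting atoms form a ring of six atoms. Take the bond that reaches the nitro-bearing carbon: the structure has C1-C4 at 2.23 Å at the transition state. The forecast of 2.05 Å for C1-C4 is 0.18 Å shorter than the calculated value. The product gives the scale for it, with C1-C4 at 1.53 Å at the product end of the path. Across the ring stands the bond that reaches the carbon with the two methyl groups, with C7-C9 at 2.30 Å at the transition state. For that distance, the forecast of 2.65 Å for C7-C9 is 0.35 Å longer than the calculated value. Its counterpart in the product is C7-C9 at 1.54 Å at the product end of the path. C7-C9 at the transition state, 2.30 Å, is longer than C1-C4, 2.23 Å.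

With the geometry in hand, the cost comes next. Energies are given in electronic energy with zero-point energy at ωB97M-V/def2-TZVP//B3LYP-D3(BJ)/def2-SVP in the gas phase and a barrier is counted from the separated molecules, unless something else is named. Between the two ends of the step stands a -46.9 kcal/mol reaction energy in electronic energy with zero-point energy between the separate, relaxed molecules of the two sides at ωB97M-V/def2-TZVP//B3LYP-D3(BJ)/def2-SVP in the gas phase. The climb to the saddle point splits into the work of deforming each partner and the interaction of the deformed pair. The electronic distortion energy of partner B at B3LYP-D3(BJ)/def2-SVP in the gas phase, 14.9 kcal/mol, is smaller than that of partner A, 18.3 kcal/mol. Set against the interaction, the 18.3 kcal/mol of electronic energy to distort partner A, the 14.9 kcal/mol of electronic energy to distort partner B and the electronic interaction energy of -24.2 kcal/mol between them add up to the barrier of 9.0 kcal/mol in electronic energy above the separated molecules at B3LYP-D3(BJ)/def2-SVP in the gas phase. The answer to the question of cost is a barrier of 18.4 kcal/mol in electronic energy with zero-point energy above the separated molecules at ωB97M-V/def2-TZVP//B3LYP-D3(BJ)/def2-SVP in the gas phase. On this height, the blind forecast of 24.0 kcal/mol for the barrier in electronic energy with zero-point energy above the separated molecules at ωB97M-V/def2-TZVP//B3LYP-D3(BJ)/def2-SVP in the gas phase lies 5.6 kcal/mol over the calculated value.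

What remains is the look of the transition state, and for that the bonds themselves have to be read. Bond orders are Wiberg bond orders in the IAO basis and charges are IAO charges, at B3LYP-D3(BJ)/def2-SVP. The bond order of C7-C9 at the transition state, 0.32, and that of C1-C4, 0.35, are about the same. Along the carbon chain of partner A the structure has a C7-C2 bond order of 1.55 at the transition state, a C6-C1 bond order of 1.50 and a C2-C6 bond order of 1.31. Partner B has a C9-C4 bond order of 1.41. Between the partners the calculation places a net charge of 0.01 e on partner A at the transition state and a net charge of -0.01 e on partner B at the transition state. Along the path C1-C4 and C7-C9 change together, with a synchronicity of 0.96 at the transition state. The transition state is thus less asynchronous than the forecaster expected. C7-C9 makes up 53% of the stretching of the two forming bonds in the imaginary mode, and C1-C4 makes up 47% of the stretching of the two forming bonds in the imaginary mode. The last thing to read is the distance each new bond has travelled toward the product. C7-C9 has covered 32% of the way to its product bond order at the transition state, and C1-C4 has covered 35% of the way to its product bond order. The two forming bonds have made 34% of their change in bond order on average. The blind forecast that the transition state would be central does not hold: the transition state is early.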